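Start with what the drawing settles, and with nothing beyond it. The phenoxy member reacts as `CO[C:6]([O:5][CH2:4][C:7](Oc1ccccc1)=[CH2:9])=[CH2:8]>>CO[C:6](=[O:5])[CH2:8][CH2:9][C:7](Oc1ccccc1)=[CH2:4]`, and the dimethylcarbamoyl member reacts as `CO[C:6](=[CH2:8])[O:5][CH2:4][C:7](C(=O)N(C)C)=[CH2:9]>>CO[C:6]([CH2:8][CH2:9][C:7](C(=O)N(C)C)=[CH2:4])=[O:5]`. The two reactants are `[CH2:9]=[C:7]([CH2:4][O:5][C:6](=[CH2:8])OC)Oc1ccccc1` and `[CH2:8]=[C:6](OC)[O:5][CH2:4][C:7](=[CH2:9])C(=O)N(C)C`. In each, C6 carries a methoxy group and the methylene end C8, and O5 links C6 to C4. C4 is bonded to C7, and C7 is double-bonded to the methylene end C9. The one thing that differs is the group on C7. C8-C9 forms and O5-C4 breaks, and C7 belongs to neither bond. It is bonded to both C4 and C9, however, so the varied group sits next to the atom that loses O5 and next to the atom that gains C8. As drawn, C7-C9 and C6-C8 drop to single bonds and C4-C7 and O5-C6 rise to double bonds.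

What has to be known? How high is the barrier in each member, and does the swap at C7 touch it at all? Where does the transition state register the swap: at C8-C9, at O5-C4, or at both?

Energies need a convention: unless something else is named, barriers are counted from the reactant at its lowest located minimum and given in electronic energy, in the gas phase, at ωB97M-V/def2-TZVP//B3LYP-D3(BJ)/def2-SVP. In the calculation, going from the dimethylcarbamoyl member to the phenoxy member raises the barrier in electronic energy above the reactant at its lowest located minimum at ωB97M-V/def2-TZVP//B3LYP-D3(BJ)/def2-SVP in the gas phase by 6.4 kcal/mol, from 21.8 kcal/mol to 28.2 kcal/mol. What do the barriers look like at the level of the geometries? There, the barrier in electronic energy above the reactant at its lowest located minimum at B3LYP-D3(BJ)/def2-SVP in the gas phase for the dimethylcarbamoyl member, 18.0 kcal/mol, is lower than that for the phenoxy member, 22.6 kcal/mol.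

Now the structures at the saddle point. The group stands next to C9. The next bond to ask about is C8-C9: how long is it in each member? In the optimised structures, C8-C9 at the transition state of the dimethylcarbamoyl member, 2.28 Å, is shorter than that bond at the transition state of the phenoxy member, 2.52 Å. The group stands next to C4 as well, and the same question goes to O5-C4. Here O5-C4 at the transition state of the phenoxy member, 1.86 Å, is longer than that bond at the transition state of the dimethylcarbamoyl member, 1.72 Å.

Distances give positions of atoms, and the change in each bond is a separate question. For that measure, bond orders are Wiberg bond orders in the IAO basis, at B3LYP-D3(BJ)/def2-SVP. How far have the two bonds come, taken as a pair? The mean share of their change in bond order that the two forming and breaking bonds have made at the transition state of the dimethylcarbamoyl member, 34%, and that at the transition state of the phenoxy member, 35%, are about the same. How is that share divided inside each member? O5-C4 and C8-C9 are about equally far along at the transition state of the dimethylcarbamoyl member, while O5-C4 is further along than C8-C9 at the transition state of the phenoxy member. Put as one number, how evenly do they change? The synchronicity at the transition state of the phenoxy member, 0.67, is smaller than that at the transition state of the dimethylcarbamoyl member, 0.94.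

Where do the saddle points stand on the path? On the computed path, the transition state is early in both members. And where does each step end? Computed from the two end points, the reaction energy in electronic energy between the reactant and the product, each at its lowest located minimum at ωB97M-V/def2-TZVP//B3LYP-D3(BJ)/def2-SVP in the gas phase for the dimethylcarbamoyl member, -39.1 kcal/mol, and that for the phenoxy member, -39.2 kcal/mol, are about the same.

Does the barrier go along with the O5-C4 distance at the transition state?

In this pair the lower barrier in electronic energy above the reactant at its lowest located minimum at ωB97M-V/def2-TZVP//B3LYP-D3(BJ)/def2-SVP in the gas phase goes with the shorter O5-C4 distance at the transition state.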